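`C=[C:9](C)[O:5][CH2:7]/[N:1]=C/O`

The reactant is a small open chain in which one methylene carbon, C7, sits between an oxygen and a nitrogen, with an alkene carbon on the oxygen and a carbon bearing a hydroxyl group on the nitrogen: `C=[C:9](C)[O:5][CH2:7]/[N:1]=C/O>>[O:5]=[CH2:7].C=[C:9](C)/[N:1]=C\O`. Sorted by what happens to the bonds, this step stands with steps that start from one molecule, from two public data sets, recomputed alike, in which likewise a carbon-nitrogen bond forms, a carbon-nitrogen bond breaks, a carbon-oxygen bond breaks and a carbon-oxygen single bond becomes a double bond. In the steps of one class the same bonds change and the same ones share an atom; the members have at most 10 non-hydrogen atoms. C9 carries a methyl group and a double bond to a terminal methylene, and its remaining bond runs to O5. O5 has two single bonds, to C9 and C7, and no hydrogen. C7 bears two hydrogens and links O5 to N1. N1 also has no hydrogen: beside its bond to C7 it holds a double bond to a carbon with one hydrogen and a hydroxyl group. One molecule goes in and two come out. The C9-N1 bond forms. C9-O5 breaks, C7-N1 breaks, and C7-O5 rises to a double bond. At the saddle point C9, O5, C7 and N1 form a ring of four atoms. The products are formaldehyde, with C7 now doubly bonded to O5, and a new chain with N1 directly on C9. On geometries from B3LYP-D3(BJ)/def2-SVP throughout: electronic energies in the gas phase, with barriers from the minimum at the reactant end of the path. At B3LYP/def2-SVP this step's barrier is 66.0 kcal/mol, at B3LYP-D3(BJ)/def2-SVP 65.6 kcal/mol: a move by -0.4 kcal/mol. Over 128 steps of the class, computed alike, that change has a median of -0.9 kcal/mol; its middle eight tenths run from -2.0 kcal/mol to -0.4 kcal/mol: this step lies at the upper edge of that span. The class's median move, -0.9 kcal/mol, is smaller than the allowance, so it is the allowance that counts; for a next step of this class computed alike, add the class's median to its barrier at B3LYP/def2-SVP and allow 1.1 kcal/mol either way for the barrier at B3LYP-D3(BJ)/def2-SVP: the sum lay that near in eight of ten or more of the steps counted. Left as it stands, this step's 66.0 kcal/mol at B3LYP/def2-SVP lies 0.4 kcal/mol from its barrier at B3LYP-D3(BJ)/def2-SVP; the sum with the median, 65.1 kcal/mol, is 0.5 kcal/mol off, within the allowance; for this one step adding the median widens the miss. This step belongs to the 128 steps counted.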